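Notes to self, reading the drawing first: `COC(OC)[C@H:2]1[C:5](=O)[CH:4]=[C:8]1C(F)(F)F>>COC(OC)/[CH:2]=[C:8](/C(F)(F)F)[CH:4]=[C:5]=O`. C2 is a stereocentre carrying one hydrogen and a dimethoxymethyl group, both methoxy oxygens on the single carbon attached to it. Its ring neighbours are C5 and C8. C5 is the ketone carbon, double-bonded to its oxygen. C8 carries the trifluoromethyl group and shares the ring double bond with C4, which holds one hydrogen and is bonded to C5. The ring of the reactant has four atoms, all carbon. One molecule goes in and one comes out, an isomer of it. The bond that breaks is C5-C2, between the ketone carbon and the stereocentre, and the ring opens there. C4-C8 drops to a single bond, C8-C2 rises to a double bond, and C5-C4 rises to a double bond. The product is an open chain with a ketene at one end: C5 now bears only C4 and its oxygen, with a double bond to each. C2 is now an alkene carbon and no longer a stereocentre.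

The numbers of 33 reactions of our own computing, each, as drawn, an electrocyclic ring opening of a cyclobutenone to a vinylketene, stand together on a card (a summary in numbers, counted over reactions of one class) of this reaction's class; without exception they start from a cyclobutenone with one group or two groups at position 4 and a substituted alkyl group at position 2, 3 or 4; for each the path counted is the one that forms the new stereogenic double bond in the (E) form. Measured from the minimum at the reactant end of the path, every barrier here is an electronic energy at ωB97M-V/def2-TZVP//B3LYP-D3(BJ)/def2-SVP in the gas phase. The barriers on the card centre on a median of 28.2 kcal/mol and, for eight of ten, stay between 26.1 kcal/mol and 30.9 kcal/mol. Estimating each member by the median of all the others gives a mean absolute error of 1.8 kcal/mol, and 67% of the members come out within two kcal/mol. Without this reaction in the count the card's median, its estimate, is 28.2 kcal/mol. This reaction's own calculation finds a barrier of 29.6 kcal/mol. Among the card's barriers this one lies inside the span that holds eight of ten. The estimate came out 1.4 kcal/mol too low, a miss smaller than the card's mean error of 1.8 kcal/mol. At the saddle point, for C5-C2 the card's middle eight tenths run from 2.08 Å to 2.17 Å, the card's estimate is 2.13 Å, the calculated length 2.13 Å.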